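`Br[c:8]1[cH:3][cH:4]o[cH:1]1.CC/[CH:6]=[CH:5]/C=O>>CC[C@H:6]1[C@H:1]2O[C@H:4]([CH:3]=[C:8]2Br)[C@@H:5]1C=O`

`Br[c:8]1[cH:3][cH:4]o[cH:1]1.O=C/[CH:5]=[CH:6]/C(F)(F)F>>O=C[C@H:5]1[C@@H:4]2O[C@@H:1]([C:8](Br)=[CH:3]2)[C@@H:6]1C(F)(F)F`

The two reactions drawn here belong to one class: read from left to right, each is a Diels-Alder reaction.

The single change between the two structures: the group on C6 of the aldehyde partner is ethyl in the ethyl member and trifluoromethyl in the trifluoromethyl member. Everything else in the two drawings is identical. The diene in each member is a furan, a five-membered ring with its oxygen bonded to C1 and C4. Going round the carbons: C1, then C8, which carries bromine, then C3, then C4. The dienophile is the C5-C6 double bond of the aldehyde, with the formyl group on C5 and the varied group on C6. Note for later: C4-C5 forms, C1-C6 forms, and no bond breaks. C5-C6 drops to a single bond, C4-C3 drops to a single bond, C8-C1 drops to a single bond, and C3-C8 rises to a double bond. The varied group therefore stands directly on a reacting atom: C6 gains a bond, to C1. Each product is bicyclic, a six-membered carbon ring of C1, C8, C3, C4, C5 and C6, with the oxygen bridging C1 and C4. Bromine stands on C8 of the C3-C8 double bond, the formyl group on C5, and ethyl or trifluoromethyl on C6.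

A gap is called only where it is larger than 1.0 kcal/mol; no structure is optimised anew for the other kind of energy: geometries and harmonic frequencies are those of B3LYP-D3(BJ)/def2-SVP; the zero of both barriers is the separated molecules; every barrier below is computed at B3LYP-D3(BJ)/def2-SVP in the gas phase; a free energy here means 298.15 K and an ideal gas at 1 atm for every molecule; from two separated molecules a barrier in free energy also counts the free motion that is lost when the two move as one at the saddle point, which the electronic energy leaves out.

In electronic energy one finds a barrier of 14.3 kcal/mol for the ethyl member and of 8.6 kcal/mol for the trifluoromethyl member; the trifluoromethyl member's is the lower by 5.7 kcal/mol.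

The ethyl member comes to a barrier of 29.1 kcal/mol in free energy, the trifluoromethyl member to one of 23.7 kcal/mol; between the two lies a gap of 5.4 kcal/mol, the trifluoromethyl member being the lower.

Between electronic energy and free energy the two barriers move by +14.8 kcal/mol (the ethyl member) and +15.1 kcal/mol (the trifluoromethyl member); the gap between the two, counted as the trifluoromethyl member's barrier less the ethyl member's, changes from -5.7 kcal/mol to -5.4 kcal/mol, by 0.3 kcal/mol.

Taking the counted pairs of the class together, 3,505 pairs of 3,749 reactions, barriers move by 15.0 kcal/mol in the median, gaps by 0.3 kcal/mol, each taken without its sign; in eight of ten pairs the gap moves by 0.7 kcal/mol at most; where the gap is called in electronic energy, in 2,051 pairs, the order holds in free energy in 1,832, turns in 1 and is too close to call in 218; the count holds this pair too.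

Where a further pair of the class comes in, carry the gap over from electronic energy to free energy unchanged and allow 0.7 kcal/mol, which covers eight cases of ten; the barriers themselves move at least twice as far: 15.0 kcal/mol in the median against 0.3 kcal/mol; these numbers are on the change of the kind of energy alone, not on how true the harmonic treatment is.

The gap of this pair moves by 0.3 kcal/mol, which lies within the 0.7 kcal/mol of eight in ten; the order of the two holds, with the trifluoromethyl member the lower in electronic energy as in free energy.

How often such an estimate holds was counted on some computed cases of the class; for further cases it may hold less often.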